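`COC(=O)[C:9]1=[CH:5][C@H:7]2[C@H](C)[C@@H](C=O)[C@@H:3]1[O:1][C:4]2=O`

A methyl ester group sits on C9 in the reaction `COC(=O)[C:9]1=[CH:5][C@H:7]2[C@H](C)[C@@H](C=O)[C@@H:3]1[O:1][C:4]2=O>>COC(=O)[C:9]1=[CH:3][C@H](C=O)[C@@H](C)[CH:7]=[CH:5]1.O=[C:4]=[O:1]`, and a double bond joins C9 to C5, which bears one hydrogen. C5 is bonded to C7, and C7 carries the carbonyl carbon C4. C4 is linked through the ring oxygen O1 to C3, and C3 is bonded to C9, which closes the lactone ring. C3 and C7 each bear one hydrogen. The ring carbon next to C3 carries a formyl group, the ring carbon next to C7 carries a methyl group, and these two carbons are bonded to each other. C7-C4 breaks and C3-O1 breaks in the same step, and O1-C4 rises to a double bond: C4 departs with its two oxygens as carbon dioxide. On the ring, C7-C5 rises to a double bond, C9-C3 rises to a double bond, and C5-C9 drops to a single bond. C3 now bears no oxygen, and C7 no carbonyl carbon. The new carbon ring has six members and two double bonds. 30 reactions that we have computed ourselves make up a card (the numbers of one class's reactions, counted together) of this reaction's class: each is, as drawn, a retro-Diels-Alder loss of carbon dioxide from the bicyclic adduct of a 2-pyrone and an alkene; all of them start from the adduct of 2-pyrone, methyl 2-pyrone-3-carboxylate or methyl 2-pyrone-5-carboxylate, and an alkene that bears two or three groups on its double bond. All energies here are electronic, at ωB97M-V/def2-TZVP//B3LYP-D3(BJ)/def2-SVP in the gas phase, and a barrier is measured from the minimum at the reactant end of the path. The barriers on the card centre on a median of 38.5 kcal/mol and, for eight of ten, stay between 37.2 kcal/mol and 40.1 kcal/mol. How far the median of the others carries as an estimate, the members show: left out in turn and given it, they are missed by 1.2 kcal/mol on the mean; for 93% of them it lies within two kcal/mol. Without this reaction in the count the card's median, its estimate, is 38.4 kcal/mol. This reaction's barrier from the calculation itself is 39.1 kcal/mol. Among the card's barriers this one lies inside the span that holds eight of ten. By 0.7 kcal/mol the estimate is too low: a miss smaller than the card's mean error, 1.2 kcal/mol. At the saddle point, C7-C4 spans 1.77 Å to 1.85 Å over the card's middle eight tenths, is estimated at 1.81 Å and calculated at 1.81 Å; C3-O1 spans 2.11 Å to 2.23 Å over the card's middle eight tenths, is estimated at 2.17 Å and calculated at 2.14 Å.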